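How high is the barrier of the step `Cc1ccc(-[c:4]2[n:5][s:6][c:8](=O)[o:1]2)s1>>Cc1ccc([C:4]#[N+:5][S-:6])s1.O=[C:8]=[O:1]`, and which number deserves that name?

Two bonds have to break, C4-O1 and S6-C8, and no new bond forms as drawn. C8-O1 rises to a double bond, and C8 leaves with both its oxygens as carbon dioxide. C4-N5 is drawn as a triple bond on the product side, with a formal positive charge on N5 and a formal negative charge on S6. The reactant holds two five-membered rings; the one that carries the carbonyl group comes apart, and the other stays. The step drawn here, read from left to right, is a loss of carbon dioxide from a 1,3,4-oxathiazol-2-one to a nitrile sulfide.

How high is the saddle point between these two ends? What happens to that height when the kind of energy changes? From which minimum is it counted? And where does the step end?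

One convention comes first: barriers are counted from the reactant at its lowest located minimum; unless something else is named they are given in electronic energy, in the gas phase, at ωB97M-V/def2-TZVP//B3LYP-D3(BJ)/def2-SVP. On that footing the calculation finds a barrier in electronic energy above the reactant at its lowest located minimum at ωB97M-V/def2-TZVP//B3LYP-D3(BJ)/def2-SVP in the gas phase that comes to 41.6 kcal/mol. With zero-point energy included, the saddle point carries a barrier in electronic energy with zero-point energy above the reactant at its lowest located minimum at ωB97M-V/def2-TZVP//B3LYP-D3(BJ)/def2-SVP in the gas phase that comes to 39.5 kcal/mol. The next kind is enthalpy, with a barrier in enthalpy above the reactant at its lowest located minimum at ωB97M-V/def2-TZVP//B3LYP-D3(BJ)/def2-SVP in the gas phase that comes to 40.1 kcal/mol. Free energy in the harmonic treatment comes next, and here the computed saddle point has a barrier in free energy (harmonic, 1 atm) above the reactant at its lowest located minimum at ωB97M-V/def2-TZVP//B3LYP-D3(BJ)/def2-SVP in the gas phase that comes to 37.7 kcal/mol.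

The treatment of low modes after Grimme gives each vibration an entropy between that of a harmonic oscillator and that of a free rotor, closer to the rotor the softer the vibration, while zero-point energy and enthalpy stay harmonic. With that treatment the step has a barrier in free energy (low modes after Grimme, 1 atm) above the reactant at its lowest located minimum at ωB97M-V/def2-TZVP//B3LYP-D3(BJ)/def2-SVP in the gas phase that comes to 38.4 kcal/mol.

The standard state is the remaining choice. In the harmonic treatment it brings a barrier in free energy (harmonic, 1 M) above the reactant at its lowest located minimum at ωB97M-V/def2-TZVP//B3LYP-D3(BJ)/def2-SVP in the gas phase that comes to 37.7 kcal/mol. With the low modes after Grimme it brings a barrier in free energy (low modes after Grimme, 1 M) above the reactant at its lowest located minimum at ωB97M-V/def2-TZVP//B3LYP-D3(BJ)/def2-SVP in the gas phase that comes to 38.4 kcal/mol.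

The path itself has a minimum at its reactant end, and that minimum is a starting point of its own. Counted from there, the calculation arrives at a barrier in electronic energy above the minimum at the reactant end of the path at ωB97M-V/def2-TZVP//B3LYP-D3(BJ)/def2-SVP in the gas phase that comes to 41.6 kcal/mol.

Where does the step lead? The step has a reaction energy in electronic energy between the minima at the two ends of the path at B3LYP-D3(BJ)/def2-SVP in the gas phase that comes to 7.8 kcal/mol. The same step carries a reaction energy in electronic energy between the minima at the two ends of the path at ωB97M-V/def2-TZVP//B3LYP-D3(BJ)/def2-SVP in the gas phase that comes to 17.7 kcal/mol.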